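A: The forecaster thought at once of an acyl group changing places inside the molecule while a small ring closes. The starting point is `CC(=O)NNC(C)=O`, two acetyl groups on the two nitrogens of a hydrazine core, and the end point is `CC(=O)OC1(C)NN1`.

B: Give me the atoms.

A: With labels the step reads `C[C:7](N[NH:4][C:9](C)=O)=[O:5]>>C[C:7]1([O:5][C:9](C)=O)N[NH:4]1`. N4-C9 breaks. C9-O5 forms, and N4-C7 forms as well. C7 is already joined to the other nitrogen, which is joined to N4, so a ring of three atoms closes. The acetyl group ends on O5 as an acetoxy group on C7.

B: And the reacting atoms themselves?

A: N4, C7, O5 and C9 make up a ring of four atoms at the transition state.

B: What did the forecaster make of the height of the climb?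

A: The forecaster reasoned that the product would give up the conjugation of both acyl-nitrogen units. It reasoned that a carbonyl carbon would turn tetrahedral and that the ester group gained would compensate only in part. The forecaster argued that no acid or base would help, and it expected a very high barrier for changing three bonds in one four-centre arrangement.

B: And where on the path did it put the saddle point?

A: The forecaster judged the step to be heavily endothermic, so it expected a late, product-like transition state. The new bond from O5 to the acyl carbon should then already be fairly short. The forecaster pictured the amide bond that is given up as considerably stretched.

B: Then geometry next. How long is the new ester bond at the saddle point?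

A: The calculation gives C9-O5 measuring 1.86 Å at the transition state, against C9-O5 measuring 1.35 Å at the product end of the path. On this distance, the blind forecast of 1.85 Å for C9-O5 at the transition state was 0.01 Å too short, which counts as a hit.

B: And the bond that is given up?

A: It starts as N4-C9 measuring 1.38 Å at the reactant end of the path, and the calculation gives N4-C9 measuring 1.72 Å at the transition state. On this distance, the forecast of 1.95 Å for N4-C9 was 0.23 Å too long.

B: The third bond had no figure attached to it. Where does it stand?

A: The calculation gives N4-C7 measuring 1.50 Å and N4-C7 measuring 1.42 Å at the product end of the path.

B: Lengths alone do not tell me how far each bond has come. What about bond orders?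

A: A word on terms: by bond order is meant the Wiberg bond order in the IAO basis, by charge the IAO charge, at B3LYP-D3(BJ)/def2-SVP. The ring-closing bond appears as N4-C7 with a bond order of 0.78 at the transition state, and N4-C7 stands at 79% of its change in bond order. For the ester bond, C9-O5 stands at 38% of its change in bond order. For the amide bond, N4-C9 stands at 49% of its change in bond order.

B: And over all three?

A: By the calculation, on average the three forming and breaking bonds stand at 55% of their change in bond order. On the place of the saddle point along the path, the blind forecast that the transition state would be late does not hold: the saddle point is central.

B: Now the energies. What is the convention?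

A: In what comes next, barriers are counted from the minimum at the reactant end of the path; unless something else is named they are given in electronic energy, in the gas phase, at ωB97M-V/def2-TZVP//B3LYP-D3(BJ)/def2-SVP. Between the two ends the calculation gives a reaction energy in electronic energy between the minima at the two ends of the path at ωB97M-V/def2-TZVP//B3LYP-D3(BJ)/def2-SVP in the gas phase that comes to 32.5 kcal/mol.

B: How high is the saddle point at the level of the geometry?

A: There the calculation gives a barrier in electronic energy above the minimum at the reactant end of the path at B3LYP-D3(BJ)/def2-SVP in the gas phase that comes to 71.2 kcal/mol.

B: And with the other functionals on that same geometry?

A: One of them gives a barrier in electronic energy above the minimum at the reactant end of the path at M06-2X/def2-TZVP//B3LYP-D3(BJ)/def2-SVP in the gas phase that comes to 66.9 kcal/mol. The other gives a barrier in electronic energy above the minimum at the reactant end of the path at ωB97M-V/def2-TZVP//B3LYP-D3(BJ)/def2-SVP in the gas phase that comes to 66.8 kcal/mol. On the barrier, the blind forecast of 72.0 kcal/mol for the barrier in electronic energy above the minimum at the reactant end of the path at ωB97M-V/def2-TZVP//B3LYP-D3(BJ)/def2-SVP in the gas phase was 5.2 kcal/mol too high.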